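Before any energy, what do the drawn structures say? In `C[C@@H](N)[N@+:7]1([CH2:9]O)N[N-:1]1` three nitrogens make a three-membered ring. N7 carries a formal positive charge and holds two carbon groups outside the ring: the hydroxymethyl carbon C9 and the carbon that bears a methyl and an amino group. N1 carries the formal negative charge and has no group outside the ring. The third ring nitrogen bears a hydrogen. In `CC(N)[n:7]1[nH][n:1]1[CH2:9]O` the formal charges are gone, and the hydroxymethyl group stands on N1. So C9-N7 breaks and C9-N1 forms, and N7 and N1 are ring neighbours. The ring, the aminoethyl group on N7 and the hydrogen on the third nitrogen stay where they are drawn.

What has to be known before a barrier can be quoted? The level, the medium, the kind of energy and the zero. For this text, what follows is electronic energy at B3LYP-D3(BJ)/def2-SVP in the gas phase wherever nothing else is named, with each barrier counted from the minimum at the reactant end of the path. The saddle point and the minima on both sides were optimised at that level; every other level named below is a single point on those structures.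

How high is the climb for moving C9 from one nitrogen to the next? The optimised path has a barrier in electronic energy above the minimum at the reactant end of the path at B3LYP-D3(BJ)/def2-SVP in the gas phase that comes to 38.1 kcal/mol. Where does the path end? The product side shows a reaction energy in electronic energy between the minima at the two ends of the path at B3LYP-D3(BJ)/def2-SVP in the gas phase that comes to -36.3 kcal/mol.

What share of that barrier belongs to the dispersion term? Leaving the term out leaves a barrier in electronic energy above the minimum at the reactant end of the path at B3LYP/def2-SVP//B3LYP-D3(BJ)/def2-SVP in the gas phase that comes to 36.9 kcal/mol. As a shift, at B3LYP-D3(BJ)/def2-SVP, in electronic energy, the D3(BJ) dispersion term raises the barrier, counted from the minimum at the reactant end of the path, by 1.2 kcal/mol.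

What does the next level say of the same saddle point? It yields a barrier in electronic energy above the minimum at the reactant end of the path at M06-2X/def2-TZVP//B3LYP-D3(BJ)/def2-SVP in the gas phase that comes to 42.8 kcal/mol. Against the geometry's own level, in electronic energy in the gas phase, the change from B3LYP-D3(BJ)/def2-SVP to M06-2X/def2-TZVP//B3LYP-D3(BJ)/def2-SVP raises the barrier, counted from the minimum at the reactant end of the path, by 4.7 kcal/mol. Its end-to-end value is a reaction energy in electronic energy between the minima at the two ends of the path at M06-2X/def2-TZVP//B3LYP-D3(BJ)/def2-SVP in the gas phase that comes to -36.1 kcal/mol.

One level remains to be asked. There the result is a barrier in electronic energy above the minimum at the reactant end of the path at ωB97M-V/def2-TZVP//B3LYP-D3(BJ)/def2-SVP in the gas phase that comes to 41.3 kcal/mol. Beside it stands a reaction energy in electronic energy between the minima at the two ends of the path at ωB97M-V/def2-TZVP//B3LYP-D3(BJ)/def2-SVP in the gas phase that comes to -36.7 kcal/mol. And the shift? Here in electronic energy in the gas phase, the change from B3LYP-D3(BJ)/def2-SVP to ωB97M-V/def2-TZVP//B3LYP-D3(BJ)/def2-SVP raises the barrier, counted from the minimum at the reactant end of the path, by 3.3 kcal/mol.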